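How high is the barrier of this step, and what does that number mean?

Start from the drawing: `O=[N+]([O-])/[CH:7]=[CH:8]/[CH:2]=[CH2:5].CO/[CH:6]=[CH:4]/C=O>>CO[C@H:6]1[C@@H:7]([N+](=O)[O-])[CH:8]=[CH:2][CH2:5][C@@H:4]1C=O`. A nitro group sits on C7, a methoxy group on C6 and a formyl group on C4, while C5 is a methylene end. C5-C4 forms, C7-C6 forms, and a six-membered ring closes. C2-C8 rises to a double bond. C5-C2 drops to a single bond, C8-C7 drops to a single bond and C4-C6 drops to a single bond.

As drawn, from left to right, this step is a Diels-Alder reaction.

The transition state taken here is exo, with the formyl group as reference, and s-cis at the carbonyl group on C4.

The forecaster reasoned that the nitro group would make C5 the most electrophilic carbon. It reasoned that the methoxy group would make C4 nucleophilic. It expected a polar transition state that would bring the barrier somewhat below that of a plain diene and alkene. It thought that bringing the diene into its s-cis shape would spend part of that gain. For the reaction energy, the forecaster reasoned that turning two pi bonds into two sigma bonds should be downhill. It expected the lost conjugation of the nitro group with the diene to trim that gain.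

For the numbers, energies are given in electronic energy at ωB97M-V/def2-TZVP//B3LYP-D3(BJ)/def2-SVP in the gas phase and a barrier is counted from the separated molecules, unless something else is named. The calculation gives a 20.1 kcal/mol barrier in electronic energy above the separated molecules at ωB97M-V/def2-TZVP//B3LYP-D3(BJ)/def2-SVP in the gas phase. The blind forecast of 19.0 kcal/mol for the barrier in electronic energy above the separated molecules at ωB97M-V/def2-TZVP//B3LYP-D3(BJ)/def2-SVP in the gas phase came out 1.1 kcal/mol too low, which counts as a hit.

Now go through the kinds of energy, keeping the separated molecules as the zero. Zero-point energy comes in with a 21.6 kcal/mol barrier in electronic energy with zero-point energy above the separated molecules at ωB97M-V/def2-TZVP//B3LYP-D3(BJ)/def2-SVP in the gas phase. The enthalpy of activation is the difference in enthalpy between the saddle point and the starting molecules, which adds thermal energy and the pressure-volume term to the electronic energy. Here the climb stands at a 20.8 kcal/mol barrier in enthalpy above the separated molecules at ωB97M-V/def2-TZVP//B3LYP-D3(BJ)/def2-SVP in the gas phase. Free energy comes next, where the harmonic treatment yields a 35.0 kcal/mol barrier in free energy (harmonic, 1 atm) above the separated molecules at ωB97M-V/def2-TZVP//B3LYP-D3(BJ)/def2-SVP in the gas phase. Low modes after Grimme yield a 35.6 kcal/mol barrier in free energy (low modes after Grimme, 1 atm) above the separated molecules at ωB97M-V/def2-TZVP//B3LYP-D3(BJ)/def2-SVP in the gas phase. The standard state is the remaining choice: it yields a 33.1 kcal/mol barrier in free energy (harmonic, 1 M) above the separated molecules at ωB97M-V/def2-TZVP//B3LYP-D3(BJ)/def2-SVP in the gas phase with the harmonic treatment and a 33.7 kcal/mol barrier in free energy (low modes after Grimme, 1 M) above the separated molecules at ωB97M-V/def2-TZVP//B3LYP-D3(BJ)/def2-SVP in the gas phase with low modes after Grimme.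

Next comes the starting point of the count. The two partners can also sit together as a complex, the minimum at the reactant end of the path. Counted from that complex, the saddle point carries a 23.5 kcal/mol barrier in electronic energy above the complex of the two partners at ωB97M-V/def2-TZVP//B3LYP-D3(BJ)/def2-SVP in the gas phase. In free energy with low modes after Grimme it carries a 26.3 kcal/mol barrier in free energy (low modes after Grimme, 1 atm) above the complex of the two partners at ωB97M-V/def2-TZVP//B3LYP-D3(BJ)/def2-SVP in the gas phase. Counted from the complex of the two partners the barrier in electronic energy at B3LYP-D3(BJ)/def2-SVP in the gas phase is 9.3 kcal/mol higher than counted from the separated molecules. Keep basis-set superposition in mind: with a double-zeta basis, partners that sit close use each other's basis functions, so the complex and the saddle point both come out a few kcal/mol too low relative to the separated molecules.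

Now for where the step leads. The path has a -34.3 kcal/mol reaction energy in electronic energy between the minima at the two ends of the path at ωB97M-V/def2-TZVP//B3LYP-D3(BJ)/def2-SVP in the gas phase. The path also has a -25.6 kcal/mol reaction energy in electronic energy between the minima at the two ends of the path at B3LYP-D3(BJ)/def2-SVP in the gas phase. The two sides have a -38.1 kcal/mol reaction energy in electronic energy between the separate, relaxed molecules of the two sides at ωB97M-V/def2-TZVP//B3LYP-D3(BJ)/def2-SVP in the gas phase. The blind forecast of -30.0 kcal/mol for the reaction energy in electronic energy between the separate, relaxed molecules of the two sides at ωB97M-V/def2-TZVP//B3LYP-D3(BJ)/def2-SVP in the gas phase came out 8.1 kcal/mol too high.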